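Look at the labelled reaction of the ethyl member: `C[C:5]([CH:4]=[CH2:8])=[CH2:6].CC/[CH:7]=[N:2]/C>>CC[C@@H:7]1[CH2:6][C:5](C)=[CH:4][CH2:8][N:2]1C`. What sits on the reacting atoms? On the diene `[CH2:8]=[CH:4][C:5](=[CH2:6])C` you find two methylene ends, C6 and C8. The methyl group stands on C5, the neighbour of C6, while C4, the neighbour of C8, carries a hydrogen. On the imine `CC/[CH:7]=[N:2]/C`, N2 bears a methyl group, and C7 bears a hydrogen and the ethyl group.

What has to happen? C6-C7 forms and C8-N2 forms, two new bonds that close a six-membered ring holding N2 and C7. The product is `CC[C@@H:7]1[CH2:6][C:5](C)=[CH:4][CH2:8][N:2]1C`. Compare the two sides and you see that C7-N2 drops to a single bond, C4-C8 drops to a single bond, C6-C5 drops to a single bond and C5-C4 rises to a double bond.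

All four members share this bond change. So what differs? The group on C7, and you should note that it sits directly on a reacting atom. The other three imines are `C/[N:2]=[CH:7]/C1CC1` with the cyclopropyl group, `C/[N:2]=[CH:7]/c1ccncc1` with the 4-pyridyl group and `C/[N:2]=[CH:7]/C1OCCO1` with the 1,3-dioxolan-2-yl group. You can sort them by what is drawn. The ethyl group and the cyclopropyl group, a ring of three carbons, hold carbon and hydrogen alone. The other two bring in other elements. The 4-pyridyl group joins C7 through the ring carbon opposite its ring nitrogen, and the 1,3-dioxolan-2-yl group joins C7 through a carbon that carries both ring oxygens.

Which of these should have the lowest barrier? The forecaster reasoned that the electronic effect of the group on the imine double bond would decide the order. It reasoned that the 4-pyridyl group should come lowest, since a conjugated, electron-deficient ring would pull density from the imine. The 1,3-dioxolan-2-yl group should come second, since its two oxygens would withdraw inductively. Cyclopropyl was expected to help less through weak conjugation, and ethyl should give the highest barrier as a plain donating alkyl group.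

Now you need numbers. The level is ωB97M-V/def2-TZVP//B3LYP-D3(BJ)/def2-SVP in the gas phase, the energies are given in electronic energy and a barrier is counted from the separated molecules, unless something else is named. The blind forecast that the barriers would rise in the order the 4-pyridyl member, the 1,3-dioxolan-2-yl member, the cyclopropyl member and the ethyl member does not hold: in rising order of the barrier in electronic energy above the separated molecules at ωB97M-V/def2-TZVP//B3LYP-D3(BJ)/def2-SVP in the gas phase: the 1,3-dioxolan-2-yl member, 22.1 kcal/mol; the 4-pyridyl member, 23.2 kcal/mol; the ethyl member, 25.5 kcal/mol, and the cyclopropyl member, 25.9 kcal/mol, about the same. Across the series you get a range of 3.8 kcal/mol between the lowest and the highest value of the barrier in electronic energy above the separated molecules at ωB97M-V/def2-TZVP//B3LYP-D3(BJ)/def2-SVP in the gas phase in the series. Take the energies straight from the geometry step and the series spans a range of 6.0 kcal/mol between the lowest and the highest value of the barrier in electronic energy above the separated molecules at B3LYP-D3(BJ)/def2-SVP in the gas phase in the series.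

Does the reaction energy go along with the barrier? In rising order of the reaction energy in electronic energy between the separate, relaxed molecules of the two sides at ωB97M-V/def2-TZVP//B3LYP-D3(BJ)/def2-SVP in the gas phase: the 1,3-dioxolan-2-yl member, -35.6 kcal/mol; the 4-pyridyl member, -33.4 kcal/mol, and the cyclopropyl member, -33.1 kcal/mol, and the ethyl member, -32.4 kcal/mol, about the same.

What about the distances at the transition state? At the nitrogen end, in rising order of the length of C8-N2 at the transition state: the cyclopropyl member, 1.82 Å, and the 4-pyridyl member, 1.84 Å, about the same; the ethyl member, 1.97 Å; the 1,3-dioxolan-2-yl member, 2.07 Å. On the carbon side, in rising order of the length of C6-C7 at the transition state: the 1,3-dioxolan-2-yl member, 2.26 Å; the ethyl member, 2.35 Å; the cyclopropyl member, 2.59 Å; the 4-pyridyl member, 2.65 Å. Does the C6-C7 distance at the transition state go along with the barrier?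

Among the four members, in three of the five pairs that differ in both, the lower barrier in electronic energy above the separated molecules at ωB97M-V/def2-TZVP//B3LYP-D3(BJ)/def2-SVP in the gas phase goes with the shorter C6-C7 distance at the transition state, in the other two with the longer: the two do not go one way together.

Now turn to how far each new bond has come. By bond order is meant the Wiberg bond order in the IAO basis, at B3LYP-D3(BJ)/def2-SVP. The transition state is early in all four members. Take the carbon side once more: in rising order of the share of its change in bond order that C6-C7 has made at the transition state: the 4-pyridyl member, 20%, and the cyclopropyl member, 23%, about the same; the ethyl member, 32%, and the 1,3-dioxolan-2-yl member, 35%, about the same. On the nitrogen end, in rising order of the share of its change in bond order that C8-N2 has made at the transition state: the 1,3-dioxolan-2-yl member, 40%; the ethyl member, 46%; the 4-pyridyl member, 54%, and the cyclopropyl member, 55%, about the same.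

Finally, set the two new bonds against each other inside one member. At the transition state of the cyclopropyl member, C8-N2 is further along than C6-C7. At the transition state of the 4-pyridyl member, C8-N2 is further along than C6-C7. And at the transition state of the 1,3-dioxolan-2-yl member, C8-N2 and C6-C7 are about equally far along.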